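The bonds to be made and broken are read from the labelled reaction `Fc1cccc([C@@H:10]2[CH2:5][C@@H:3]3[CH:2]=[CH:7][C@H:6]2[CH:1]=[CH:8]3)c1>>Fc1cccc([CH:10]=[CH2:5])c1.[cH:3]1[cH:2][cH:7][cH:6][cH:1][cH:8]1`. As drawn, from left to right, this step is a retro-Diels-Alder loss of an alkene from a bicyclooctadiene to an arene. C3-C5 and C6-C10 are the two bonds that break, and no bond forms between atoms that are unbonded in the reactant. The reactant is a bicyclic hydrocarbon with a single aryl substituent. C3 and C6 are its bridgeheads, each bearing one hydrogen, and three bridges of two carbons each join them. One bridge is C2-C7, drawn as a double bond, with C2 attached to C3 and C7 attached to C6. A further bridge is C1-C8, also drawn double, with C8 attached to C3 and C1 attached to C6. Each of these four alkene carbons bears one hydrogen. The remaining bridge is saturated: C5, a methylene carbon, is attached to C3, and C10 is attached to C6, with the single bond C10-C5 between them. Any two bridges close a six-membered ring with the bridgeheads, so the reactant as drawn holds three such rings. C10 is the only reacting atom with a substituent other than hydrogen: it bears one hydrogen and a phenyl ring that carries fluorine meta to the point of attachment. No bond of that aryl ring is among those that change. C3, C6 and C10 are stereocentres as drawn, and neither product has a stereocentre. C10-C5 rises to a double bond, the new vinyl group of meta-fluorostyrene, whose C10 still bears the aryl ring and whose C5 is a terminal methylene. C3-C2, C3-C8, C7-C6 and C6-C1 gain double-bond character, and with C2-C7 and C1-C8 they make up the new benzene ring, in which each of the six carbons bears one hydrogen. In this class one molecule passes through the saddle point; level, geometries and harmonic frequencies: B3LYP-D3(BJ)/def2-SVP; an ideal gas, 298.15 K, 1 atm; barriers count from the reactant at its lowest located minimum. Added here are the changes in zero-point energy and thermal enthalpy and the entropy term, which is minus the temperature times the change in entropy. A correction of -2.9 kcal/mol leads from 23.6 kcal/mol in electronic energy to 20.7 kcal/mol in free energy. One molecule keeps its translation and nearly all its rotation: the entropy term alone comes to -0.7 kcal/mol. Over 113 counted reactions of the class: a median of -3.0 kcal/mol, -3.4 kcal/mol to -2.7 kcal/mol for four in five; here it lies inside that range. Among these reactions a correction of -3.0 kcal/mol brought the electronic barrier to the one in free energy, within a margin of 0.4 kcal/mol, in at least four cases in five. What the median correction gives here, 20.6 kcal/mol, misses the computed 20.7 kcal/mol by 0.1 kcal/mol: inside the margin. This step's electronic barrier is better taken from ωB97M-V/def2-TZVP, which on the same geometries gives 31.8 kcal/mol.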